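`COc1ccc([C:1]#[N+:9][CH2-:7])cc1.FC(F)C[C:2]#[CH:8]`

The para-methoxyphenyl group sits on C1 of `[CH2-:7][N+:9]#[C:1]c1ccc(OC)cc1`, and C1 is triply bonded to N9, which carries a formal positive charge; N9 is singly bonded to C7, a methylene end with a formal negative charge. In `[CH:8]#[C:2]CC(F)F`, C8 is the alkyne carbon that bears hydrogen, and its triply bonded partner C2 carries a difluoroethyl group, attached through that group's methylene carbon, with both fluorine atoms on the next carbon along. With labels on the reacting atoms, the reaction is `COc1ccc([C:1]#[N+:9][CH2-:7])cc1.FC(F)C[C:2]#[CH:8]>>COc1ccc([C:1]2=[N:9][CH2:7][C:2](CC(F)F)=[CH:8]2)cc1`. As drawn, from left to right, this step is a 1,3-dipolar cycloaddition of a nitrile ylide to an alkyne. Two bonds form: C1-C8 joins the aryl-bearing carbon of the ylide to the hydrogen-bearing alkyne carbon, and C7-C2 joins the methylene end of the ylide to the alkyne carbon with the difluoroethyl group. In the product `COc1ccc([C:1]2=[N:9][CH2:7][C:2](CC(F)F)=[CH:8]2)cc1`, C1, N9, C7, C2 and C8 make up a five-membered ring, with C8-C2 drawn as a double bond and a carbon-nitrogen double bond at C1. C7 stands as a methylene group between N9 and C2. The product carries no formal charges. The geometries are those optimised in the gas phase, and a solvent model enters by single-point energies on them; as its zero a barrier has the separated molecules; barriers are told in electronic energy, at B3LYP-D3(BJ)/def2-SVP. The barrier of this step is 5.1 kcal/mol in the gas phase, 5.9 kcal/mol in a conductor-like polarizable continuum model of toluene: the change of medium shifts the barrier by +0.8 kcal/mol. With 305 steps of this class counted, eight of ten shifts lie from +0.6 kcal/mol to +1.4 kcal/mol, around a median of +1.0 kcal/mol; this step belongs to those counted and lies within that span. Where a further step of this class comes in, the class's rule gives that step's barrier in the conductor-like model of toluene as the one in the gas phase plus 1.0 kcal/mol, in most cases within 0.4 kcal/mol, the span's greatest distance from the median; no error of a continuum model is in that margin, only the spread of the shift. Carried out on this step, the rule gives 5.1 kcal/mol plus 1.0 kcal/mol, that is 6.1 kcal/mol; computed in the conductor-like model of toluene, the barrier is 5.9 kcal/mol; the two lie 0.2 kcal/mol apart, inside the margin; had nothing been added, 0.8 kcal/mol would lie between the two.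

How often such an estimate holds was counted on some computed cases of the class; for further cases it may hold less often.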